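What can be trusted before any energy is known? The drawing: `CC(=O)O[CH2:9][C:8]1([Se@@:10](C)=[O:5])CCC1`. The second path labels other atoms of this skeleton: `CC(=O)OC[C:8]1([Se@:10](C)=[O:5])CC[CH2:7]1`. The two drawings are mirror images, but either enantiomer can take either path. The molecule holds a four-membered carbon ring. One ring carbon, C8, bears two groups. The first is the selenium Se10, which carries a methyl group and the oxygen O5. The second is the carbon C9, which carries two hydrogens, H9 among them, and the acetate oxygen. Next to C8 in the ring stands C7, a carbon with two hydrogens, H7 among them, and with no oxygen on it.

Which hydrogen does O5 take? That question is the fork, and the drawn equations have to be read before anything is said about it. Path 1 is drawn as `CC(=O)O[CH2:9][C:8]1([Se@@:10](C)=[O:5])CCC1>>CC(=O)O[CH:9]=[C:8]1CCC1.C[Se:10][OH:5]`. There H9-O5 forms, H9-C9 breaks, C8-Se10 breaks, Se10-O5 drops to a single bond, and C9-C8 rises to a double bond. Path 2 is drawn as `CC(=O)OC[C:8]1([Se@:10](C)=[O:5])CC[CH2:7]1>>CC(=O)OC[C:8]1=[CH:7]CC1.C[Se:10][OH:5]`. There H7-O5 forms, H7-C7 breaks, C8-Se10 breaks, Se10-O5 drops to a single bond, and C7-C8 rises to a double bond. The selenium piece leaves as `C[Se]O` on both paths. The organic products differ: `CC(=O)OC=C1CCC1` has its double bond outside the ring, and `CC(=O)OCC1=CCC1` has it inside the ring.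

What might one predict from these drawings alone? The forecaster reasoned that the ester oxygen would make H9 more acidic. It reasoned that a double bond growing between C8 and C9 would be stabilised by the lone pair of that oxygen. The forecaster thought that the arm could rotate freely and offer H9 to O5 at little cost. The forecaster argued that a new double bond inside the four-membered ring would be a burden on path 2, with the ring carbons forced to flatten. It thought that H7 would get no such help from its carbon. The forecaster expected that path 1 would have the lower barrier, and that the gap between the two would be clear.

Here the level is ωB97M-V/def2-TZVP//B3LYP-D3(BJ)/def2-SVP in the gas phase, energies are told in electronic energy and a barrier is measured from the reactant at its lowest located minimum, save where something else is named. The blind forecast that path 1 would have the lower barrier does not hold: the barrier in electronic energy above the reactant at its lowest located minimum at ωB97M-V/def2-TZVP//B3LYP-D3(BJ)/def2-SVP in the gas phase on path 2, 26.6 kcal/mol, is lower than that on path 1, 30.1 kcal/mol. On the size of the gap, the blind forecast of 4.0 kcal/mol for the gap by which path 1 would lie below the other, both barriers taken in electronic energy above the reactant at its lowest located minimum at ωB97M-V/def2-TZVP//B3LYP-D3(BJ)/def2-SVP in the gas phase, came out 7.5 kcal/mol too large.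

What, then, can be stated about the pair? Path 2 is favoured over path 1, of the paths computed, and the barrier in electronic energy above the reactant at its lowest located minimum at ωB97M-V/def2-TZVP//B3LYP-D3(BJ)/def2-SVP in the gas phase of path 2 lies 3.5 kcal/mol below that of path 1.

A barrier is one number per path, though, and it tells nothing about the structure at the top. Three drawn bonds break or form at each saddle point, and each of them can be measured. Is the hydrogen in flight placed alike on the two paths? Path 1 shows H9-O5 at 1.25 Å and H9-C9 at 1.35 Å and C8-Se10 at 2.51 Å at the transition state of path 1. Path 2 shows H7-O5 at 1.27 Å and H7-C7 at 1.34 Å and C8-Se10 at 2.49 Å at the transition state of path 2.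

Distances still leave open the progress of each bond, and here bond orders are Wiberg bond orders in the IAO basis, at B3LYP-D3(BJ)/def2-SVP. On path 1, H9-O5 has made 52% of its change in bond order at the transition state of path 1, and H9-C9 has made 48% of its change in bond order. On path 2, H7-O5 has made 50% of its change in bond order at the transition state of path 2, and H7-C7 has made 52% of its change in bond order. H7-C7 and H7-O5 are about equally far along at the transition state of path 2.

What about the selenium end, the one breaking bond that both paths share? The two paths are about the same in the C8-Se10 distance and the share of its change in bond order that C8-Se10 has made, all at the transition state. And where does each saddle point stand between its two ends? The transition state is central in both paths.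

The products still have to be weighed against the starting molecule. The reaction energy in electronic energy between the separate, relaxed molecules of the two sides at ωB97M-V/def2-TZVP//B3LYP-D3(BJ)/def2-SVP in the gas phase on path 2, 6.8 kcal/mol, is higher than that on path 1, 4.5 kcal/mol.

One check on the barriers themselves remains. The barrier in electronic energy above the reactant at its lowest located minimum at B3LYP-D3(BJ)/def2-SVP in the gas phase on path 1, 23.3 kcal/mol, is higher than that on path 2, 20.1 kcal/mol.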